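Here is what the forecaster could see, and you can see it too: `CC[C@](C#N)(N([C:2](=[O:7])[O:3][C:4](C)([CH3:6])C)c1nc(-n2cncn2)nc(n1)NC)CCC>>n1n(-c2nc(nc(N([C@](C#N)(CCC)CC)[C:2](=[O:3])[OH:7])n2)NC)cnc1.[CH2:6]=[C:4](C)C`. It saw that O7-H6 forms, O3-C4 breaks and C6-H6 breaks. As drawn, the step is a loss of isobutene from a tert-butyl carbamate. Hidden from it was every number of the calculation, and you will meet those later.

Which atoms are in play? C2 is the carbonyl carbon, bonded to O7 and O3, and O3 links it to the tertiary carbon C4. C6 is a methyl carbon on C4, and H6 sits on C6. In the product, the former H6 sits on O7. C2-O7 drops to a single bond and C2-O3 turns into a double bond. C4-C6 becomes a double bond in isobutene.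

What would you make of that with no computer at hand? The forecaster reasoned that tertiary C4 could carry much of a positive charge. It expected O3-C4 to stretch well ahead of the proton transfer. The forecaster pictured a tight ion pair at the saddle point. The forecaster thought that the triazine ring would draw the nitrogen lone pair away from the carbonyl. That should make the departing carbamate a better anion and should lower the barrier. The same withdrawal should make O7 somewhat less basic, and the forecaster judged that this would offset part of the gain. The forecaster reasoned that zero-point loss of the carbon-hydrogen stretch would lower the barrier a little. The forecaster reasoned that early charge separation would place H6 between C6 and O7, closer to C6. From all this the forecaster inferred a free energy barrier and a length for each bond to H6.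

Now the calculation. Both energies and geometries were obtained with OrbMol v2, a neural network potential. The potential was built to copy ωB97M-V/def2-TZVPD. A small network taught on like steps at the potential's target DFT level adjusted the electronic energies and left the geometries unchanged. The measure is gas-phase free energy (298 K, 1 atm, low modes after Grimme), from the path's first minimum.

How do the two sides of the step compare? The calculation shows a 6.3 kcal/mol reaction energy between the minima at either end, with the products together as one complex. And how high is the barrier? The climb comes out as a 34.3 kcal/mol barrier. The blind guess of 34.0 kcal/mol for the barrier was 0.3 kcal/mol too low. The barrier belongs to one initial conformer.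

Turn now to the saddle point itself, and begin with the bond that breaks at C4. The reactant has an O3-C4 separation of 1.47 Å at the reactant end, and the saddle point has O3-C4 measuring 2.19 Å in the transition state.

What do the bond orders say? Wiberg bond orders stem from GFN2-xTB. Around C4, the saddle point shows a bond order of 0.20 for O3-C4 at the saddle and a bond order of 1.35 for C4-C6. Around C2, you find a bond order of 1.37 for C2-O7 and a bond order of 1.44 for C2-O3. On H6, the same structure shows a bond order of 0.56 for C6-H6 and a bond order of 0.26 for O7-H6.

What about the distances to H6? The reactant has C6-H6 at 1.09 Å at the start of the path, and the computed saddle point has a C6-H6 separation of 1.24 Å at the saddle point. The forecast of 1.27 Å for C6-H6 proved 0.03 Å too long.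

On the oxygen side, the product has O7-H6 measuring 0.98 Å in the path's last minimum. The saddle point has an O7-H6 length of 1.42 Å. The forecast of 1.38 Å for O7-H6 came out 0.04 Å too short. The correction enters the electronic energy only, and the thermal terms are the potential's own.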